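`c1ccc([C@@H:7]([C:5]#[CH:4])[O:2][CH:1]=[CH2:6])nc1`

Notes to self on what "the barrier" of this rearrangement means. Bonds to track: C6-C4 forms and O2-C7 breaks. Around them the drawn structures shift too. C1-O2 rises to a double bond, and C7-C5 rises to a double bond. C6-C1 drops to a single bond. C5-C4 goes from triple to double as drawn. The reactant `c1ccc([C@@H:7]([C:5]#[CH:4])[O:2][CH:1]=[CH2:6])nc1` is a vinyl ether whose oxygen O2 sits on C7, the carbon that also carries the alkyne and the pyridine ring. The product `c1ccc([CH:7]=[C:5]=[CH:4][CH2:6][CH:1]=[O:2])nc1` is an aldehyde with an allene running from C7 through C5 to C4. Tracing C1, O2, C7, C5, C4 and C6, the reacting atoms form a ring of six at the transition state. Only one molecule reacts, so there are no separated partners to think about.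

Questions to keep apart. How high is the saddle point? Counted from where? And how does the number change when the same geometries are evaluated with other methods?

Convention for these notes: energies are given in electronic energy at ωB97M-V/def2-TZVP//B3LYP-D3(BJ)/def2-SVP in the gas phase, unless something else is named, and a barrier is counted from the reactant at its lowest located minimum. For the climb itself the calculation finds a barrier of 31.6 kcal/mol in electronic energy above the reactant at its lowest located minimum at ωB97M-V/def2-TZVP//B3LYP-D3(BJ)/def2-SVP in the gas phase.

Now the starting point. The path leading back from the saddle point ends in a minimum of its own, and counting from that one yields a barrier of 28.8 kcal/mol in electronic energy above the minimum at the reactant end of the path at ωB97M-V/def2-TZVP//B3LYP-D3(BJ)/def2-SVP in the gas phase. Same saddle point, two zeros; always write down which one is meant.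

Now the method, geometries frozen. Side by side: with the saddle point and the minima on both sides kept as optimised at B3LYP-D3(BJ)/def2-SVP, the barrier in electronic energy above the reactant at its lowest located minimum in the gas phase comes to 25.5 kcal/mol at B3LYP-D3(BJ)/def2-SVP, 23.0 kcal/mol at B3LYP-D3(BJ)/6-31G(d), 32.6 kcal/mol at M06-2X/def2-TZVP, 28.2 kcal/mol at PBE0-D3(BJ)/def2-SVP and 31.6 kcal/mol at ωB97M-V/def2-TZVP. The shifts are taken against the geometry's own method. On changing only the basis, set against B3LYP-D3(BJ)/def2-SVP, B3LYP-D3(BJ)/6-31G(d)//B3LYP-D3(BJ)/def2-SVP lowers the barrier, counted from the reactant at its lowest located minimum, by 2.5 kcal/mol, both in electronic energy in the gas phase. Next functional: set against B3LYP-D3(BJ)/def2-SVP, PBE0-D3(BJ)/def2-SVP//B3LYP-D3(BJ)/def2-SVP raises the barrier, counted from the reactant at its lowest located minimum, by 2.7 kcal/mol, both in electronic energy in the gas phase. And the remaining one: set against B3LYP-D3(BJ)/def2-SVP, M06-2X/def2-TZVP//B3LYP-D3(BJ)/def2-SVP raises the barrier, counted from the reactant at its lowest located minimum, by 7.1 kcal/mol, both in electronic energy in the gas phase.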